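What happens to the bonds when one small molecule comes apart into two, and how do I read two such reactions side by side?

Take the first reaction, `C=[C:11](O)[N:7](N)[C:2](=O)[OH:12]>>C=[C:11](O)[OH:12].N[N:7]=[C:2]=O`, and the second reaction, `C[CH:8]1[CH2:14][O:13][CH2:5][CH:6]1N>>N[CH2:6][CH:5]=[O:13].C[CH:8]=[CH2:14]`. Both carry labels on the atoms that take part, and those labels are what we will follow. The method is the same each time, and it needs nothing beyond the drawing. Read the left side of the arrow group by group, then look across and ask which atoms have new neighbours. Let us go slowly, one reaction at a time.

Begin with the first reaction. One molecule goes in, `C=[C:11](O)[N:7](N)[C:2](=O)[OH:12]`. Its hub is N7, a nitrogen with three neighbours: an amino group, the carbon C11 and the carbonyl carbon C2. C11 is an enol carbon: it carries a hydroxyl group and a double bond to a methylene end. C2 carries a doubly bonded oxygen and the hydroxyl oxygen O12, and these two oxygens make up an acid group on the nitrogen. Now ask where each atom goes. O12 leaves C2 and lands on C11, and the hydrogen on O12 travels with it. Written bond by bond, C11-O12 forms, N7-C11 breaks, C2-O12 breaks, and N7-C2 rises to a double bond. That is one bond formed and two broken, and a fourth change in a bond that stays in place. The atoms C11, N7, C2 and O12 make up a ring of four atoms at the transition state.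

On the right stand two molecules. In `C=[C:11](O)[OH:12]`, C11 bears two hydroxyl groups, the one it started with and the one that came with O12, and it keeps its double bond to the methylene end. In `N[N:7]=[C:2]=O`, the amino group sits on N7, N7 is doubly bonded to C2, and C2 keeps its doubly bonded oxygen, which gives an isocyanate. New at the end are the two hydroxyl groups on one carbon and the run of two double bonds through N7, C2 and the carbonyl oxygen.

All barriers here stand at ωB97M-V/def2-TZVP on geometries from B3LYP-D3(BJ)/def2-SVP in the gas phase; each barrier is counted from the minimum at the reactant end of the path. A frequency calculation at B3LYP-D3(BJ)/def2-SVP gives the zero-point and thermal terms; the temperature is 298.15 K. From electronic energy to free energy, the first reaction's barrier in kcal/mol reads 77.5 (electronic energy), 74.2 (zero-point energy added), 74.3 (enthalpy), 74.7 (free energy, harmonic, 1 atm), 74.3 (free energy, low modes after Grimme, 1 M).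

Turn to the second reaction, where again one molecule goes in: `C[CH:8]1[CH2:14][O:13][CH2:5][CH:6]1N`. It is a five-membered ring made of C8, C14, O13, C5 and C6, with O13 as its one oxygen. Walk around the ring. C8 carries a methyl group, C14 is a methylene carbon, O13 links C14 to C5, C5 is a second methylene carbon, and C6 carries an amino group and closes the ring back to C8. One of the two hydrogens on C5 will be called H5, and that is the atom to watch.

Now follow the arrow. H5 moves from C5 to C6: C6-H5 forms and C5-H5 breaks. The ring opens at two places: C14-O13 breaks and C6-C8 breaks. Then C5-O13 rises to a double bond, and C8-C14 rises to a double bond. Count them: one bond forms, three break, and two gain bond order. The atoms H5, C5, O13, C14, C8 and C6 make up a ring of six atoms at the transition state.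

Two molecules stand on the right here too. In `N[CH2:6][CH:5]=[O:13]`, C6 holds the amino group and now also bears the former H5, while C5 stays its neighbour and has become an aldehyde carbon doubly bonded to O13. The other one, `C[CH:8]=[CH2:14]`, is propene, with the methyl group on C8 and C8 doubly bonded to C14. The end of the arrow holds a carbonyl group and a carbon-carbon double bond, and both came out of a saturated ring.

For the second reaction, in kcal/mol: 77.4 in electronic energy, 71.1 with zero-point energy, 72.0 as an enthalpy, 69.8 as a free energy (harmonic, 1 atm), 70.1 as a free energy (low modes after Grimme, 1 M).

Now put the two drawings next to each other: in the second reaction a hydrogen is among the atoms whose bonds form or break, in the first reaction none is; both start from one molecule and end as more than one; the two are paired because their electronic barriers lie within 5.0 kcal/mol, their heavy atoms within three, they share no molecule and are not of one class.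

Read the two left sides once more. The first reactant is an open molecule built around a nitrogen, with three oxygens and two nitrogens among its atoms; the second reactant is a ring with one oxygen and one nitrogen. Count the bonds to hydrogen off the drawings. The first reactant has six: two on the methylene end, one on each hydroxyl group and two on the amino group. The second reactant has eleven: three on the methyl group, one on the ring carbon beside it, two on each methylene carbon, one on the carbon with the amino group, and two on that amino group. Each right side holds a carbon-carbon double bond, which the first reaction already draws on its left and the second reaction makes new. The atom that changes its place is an oxygen with its hydrogen in the first reaction and a lone hydrogen in the second reaction, and in both it goes from one carbon to another. All the species on both sides are drawn neutral.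

A move of the standard state from 1 atm to 1 M changes neither free-energy barrier: one species goes in and one saddle point comes out in each reaction. The low modes' treatment after Grimme moves the first reaction's barrier by about -0.4 and the second's by about +0.2 kcal/mol in the last step, apart from the standard state.

In electronic energy the two barriers lie within 1.0 kcal/mol of each other; in free energy (low modes after Grimme, 1 M) the first reaction's is the higher by 4.2 kcal/mol. Zero-point energy changes the first reaction's barrier less the second's by +3.0, the step to enthalpy by -0.8, the step to free energy by +2.6 and the last step by -0.7 kcal/mol: +4.1 kcal/mol in all, from +0.1 kcal/mol in electronic energy to +4.2 kcal/mol in free energy (low modes after Grimme, 1 M); a plus raises the first reaction's barrier against the second's. The largest of the four parts is that of zero-point energy; that step leads in 81 of every 100 pairs of this kind (a hydrogen at the changing bonds in one reaction alone; both from one molecule to more than one) drawn as this one is, computed alike, in which one step leads at all; zero-point energy and the step to enthalpy pull against each other. Adding zero-point energy moves the second reaction's barrier by -6.3 and the first reaction's by -3.3 kcal/mol: the second reaction's step is the lower by 3.0 kcal/mol.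

In the second reaction as drawn, C5-H5 sits on the ring carbon C5, between O13 and C6.

The first reaction has six modes above 2,500 cm-1 in the reactant and six at the saddle point; the second has eleven and ten; in both the first count equals the number of bonds to hydrogen atoms; the second reaction has one such mode fewer at its saddle point and one bond to hydrogen that breaks, C5-H5; the first reaction has none fewer and none that breaks.

Look again at the two drawings and at the hydrogens they carry on their methylene, methyl and amino groups.

The first reaction's zero-point step has -0.5 from the modes above 2,500 cm-1 and -2.8 kcal/mol from all other modes together, the second's -3.6 and -2.7 kcal/mol: the part of the modes above 2,500 cm-1 is the lower in the second reaction, by 3.1 kcal/mol.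

Of our pair, it is the second reaction that carries H5 from C5 to C6.

As in 82 of 100 pairs of this kind, the reaction with a hydrogen among the atoms whose bonds form or break has the lower zero-point step; this share is counted over all pairs of the kind, and asks only which zero-point step is the lower. The modes above 2,500 cm-1 are the stretches of the bonds to hydrogen; in the second reaction the hydrogen whose bond breaks has no such stretch at the saddle point, and that stretch's zero-point energy comes off the barrier; all other modes together take back 0.1 kcal/mol of the 3.1 kcal/mol that the modes above 2,500 cm-1 put between the two zero-point steps.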